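`CC[CH:4]=[N+:7]=[N-:3].C[C:1]#[C:8]c1ccoc1`

The ring to look at has five atoms, C4, N7 and N3 from the diazo compound and C1 and C8 from the alkyne, and these are the reacting atoms that stand in a ring at the saddle point of `CC[CH:4]=[N+:7]=[N-:3].C[C:1]#[C:8]c1ccoc1>>CC[C@H:4]1[N:7]=[N:3][C:1](C)=[C:8]1c1ccoc1`. As drawn, from left to right, this step is a 1,3-dipolar cycloaddition of a diazo compound to an alkyne. On the left, C4 carries an ethyl group and a hydrogen and is double-bonded to N7, and N7 is double-bonded to the end nitrogen, N3. C1 carries a methyl group and C8 carries a furan ring. Two bonds form: C4-C8 and N3-C1. C4-N7 drops to a single bond, and C8-C1, drawn triple on the left, is drawn double on the right. The carbon with the furan ring ends up joined to the carbon with the ethyl group, and the carbon with the methyl group ends up joined to the end nitrogen.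

The saddle point and the minima on both sides were optimised at B3LYP-D3(BJ)/def2-SVP, and every other level here is a single point on those structures. How high is the climb to that ring of five atoms? How far does the number differ from one level to another on the same structures? And how much energy comes out on the way to the product? Unless the sentence names something else, read every energy as electronic energy at B3LYP-D3(BJ)/def2-SVP in the gas phase and every barrier as measured from the separated molecules.

In the calculation, the geometry's own level yields a barrier of 12.0 kcal/mol at B3LYP-D3(BJ)/def2-SVP in the gas phase, in electronic energy, above the separated molecules. Changing only the basis set gives a barrier of 14.4 kcal/mol at B3LYP-D3(BJ)/def2-TZVP//B3LYP-D3(BJ)/def2-SVP in the gas phase, in electronic energy, above the separated molecules. A different functional on that same basis set brings a barrier of 13.3 kcal/mol at PBE0-D3(BJ)/def2-TZVP//B3LYP-D3(BJ)/def2-SVP in the gas phase, in electronic energy, above the separated molecules. Another functional, on another basis set, brings a barrier of 14.3 kcal/mol at M06-2X/6-311+G(d,p)//B3LYP-D3(BJ)/def2-SVP in the gas phase, in electronic energy, above the separated molecules. Keeping that functional and changing the basis set gives a barrier of 16.8 kcal/mol at M06-2X/def2-TZVP//B3LYP-D3(BJ)/def2-SVP in the gas phase, in electronic energy, above the separated molecules. The last single point, on the basis set of the geometry, comes out as a barrier of 14.6 kcal/mol at ωB97X-D/def2-SVP//B3LYP-D3(BJ)/def2-SVP in the gas phase, in electronic energy, above the separated molecules.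

Now the other end of the path, the product against the two starting molecules. The geometry's own level yields a reaction energy of -56.9 kcal/mol at B3LYP-D3(BJ)/def2-SVP in the gas phase, in electronic energy, between the separate, relaxed molecules of the two sides. Its companion on the second basis set gives a reaction energy of -51.8 kcal/mol at B3LYP-D3(BJ)/def2-TZVP//B3LYP-D3(BJ)/def2-SVP in the gas phase, in electronic energy, between the separate, relaxed molecules of the two sides. The next single point brings a reaction energy of -61.6 kcal/mol at PBE0-D3(BJ)/def2-TZVP//B3LYP-D3(BJ)/def2-SVP in the gas phase, in electronic energy, between the separate, relaxed molecules of the two sides. Then comes a reaction energy of -57.4 kcal/mol at M06-2X/6-311+G(d,p)//B3LYP-D3(BJ)/def2-SVP in the gas phase, in electronic energy, between the separate, relaxed molecules of the two sides. After it stands a reaction energy of -54.2 kcal/mol at M06-2X/def2-TZVP//B3LYP-D3(BJ)/def2-SVP in the gas phase, in electronic energy, between the separate, relaxed molecules of the two sides. The last entry is a reaction energy of -62.8 kcal/mol at ωB97X-D/def2-SVP//B3LYP-D3(BJ)/def2-SVP in the gas phase, in electronic energy, between the separate, relaxed molecules of the two sides.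

What does each single point do to the climb, set against the geometry's own level? Here are the same levels in the same order. For the change of basis set alone, in electronic energy in the gas phase, the change from B3LYP-D3(BJ)/def2-SVP to B3LYP-D3(BJ)/def2-TZVP//B3LYP-D3(BJ)/def2-SVP raises the barrier, counted from the separated molecules, by 2.4 kcal/mol. For the second functional on that basis set, in electronic energy in the gas phase, the change from B3LYP-D3(BJ)/def2-SVP to PBE0-D3(BJ)/def2-TZVP//B3LYP-D3(BJ)/def2-SVP raises the barrier, counted from the separated molecules, by 1.3 kcal/mol. For the third functional, in electronic energy in the gas phase, the change from B3LYP-D3(BJ)/def2-SVP to M06-2X/6-311+G(d,p)//B3LYP-D3(BJ)/def2-SVP raises the barrier, counted from the separated molecules, by 2.3 kcal/mol. With that functional on the other basis set, in electronic energy in the gas phase, the change from B3LYP-D3(BJ)/def2-SVP to M06-2X/def2-TZVP//B3LYP-D3(BJ)/def2-SVP raises the barrier, counted from the separated molecules, by 4.8 kcal/mol. For the last single point, in electronic energy in the gas phase, the change from B3LYP-D3(BJ)/def2-SVP to ωB97X-D/def2-SVP//B3LYP-D3(BJ)/def2-SVP raises the barrier, counted from the separated molecules, by 2.6 kcal/mol.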